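Start at the reactant end of the path, with every atom where the left side of this scheme puts it: `COc1cccc([S@@:2](=O)[O:7][CH2:4][C:6]#[C:1]C)c1>>COc1cccc([S:2](=O)([C:1](C)=[C:6]=[CH2:4])=[O:7])c1`. S2 carries a doubly bonded oxygen, a benzene ring with a methoxy group, and O7, which is singly bonded. O7 is bonded to the methylene carbon C4, C4 to C6, and C6 is joined by a triple bond to C1, which bears a methyl group. On the right side S2 holds C1 directly, O7 is doubly bonded to S2, and C1, C6 and C4 make up an allene with C4 as its methylene end. As drawn, from left to right, this step is a [2,3] rearrangement of a propargyl sulfinate to an allenyl sulfone. Read from the drawing, C1-S2 forms and C4-O7 breaks, while O7-S2 rises to a double bond and C6-C4 rises to a double bond. C1-C6 is drawn triple on the left and double on the right. S2, O7, C4, C6 and C1 stand in a chain of five atoms, and the new bond joins its two ends.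

A sceptic wants distances and energies for all of this, and each claim needs its terms stated. Here energies are given in electronic energy at B3LYP-D3(BJ)/def2-SVP in the gas phase and a barrier is counted from the minimum at the reactant end of the path, unless something else is named. For the bonds, the bond orders are of Wiberg's kind, in the IAO basis and the charges are IAO charges.

Take the pair C1 and S2: how far apart do they stand, and what bond order does C4-O7 have? Once 1% of the stretch of the path in which the bonds change lies behind, the electronic energy at B3LYP-D3(BJ)/def2-SVP in the gas phase has come to 20.1 kcal/mol above the minimum at the reactant end of the path; C1-S2 measures 2.57 Å (bond order 0.05), C4-O7 measures 1.46 Å (0.90).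

And the saddle point itself: where does the transition state lie? The transition state is reached at 48% of the stretch of the path in which the bonds change. How high does it stand? The climb comes out as a 32.9 kcal/mol barrier above the minimum at the reactant end of the path, in electronic energy at B3LYP-D3(BJ)/def2-SVP in the gas phase. Beside it stands a 28.1 kcal/mol barrier above the minimum at the reactant end of the path, in electronic energy at ωB97M-V/def2-TZVP//B3LYP-D3(BJ)/def2-SVP in the gas phase. Which bond has moved further by then, C1-S2 or C4-O7? At the transition state, C1-S2 is further along than C4-O7. Is that saddle point early, central or late? Judged by how far the bond changes have come at the transition state, 54% on average (under 40% early, over 60% late), the transition state is central; the per cent of the stretch says where it lies on the way, which is another measure. The path runs in one stage.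

Does O7 still hold C4 a short way past the saddle point, and how close has C1 drawn to S2? Once 51% of the stretch of the path in which the bonds change lies behind, the electronic energy at B3LYP-D3(BJ)/def2-SVP in the gas phase has come to 32.8 kcal/mol above the minimum at the reactant end of the path; C1-S2 measures 1.96 Å (bond order 0.59), C4-O7 measures 1.69 Å (0.61). The path goes on beyond the point at 51% of that stretch: the energy there is still 33.7 kcal/mol above the minimum at the product end of the path. The calculation finds a reaction energy that comes to -0.9 kcal/mol between the minima at the two ends of the path, in electronic energy at B3LYP-D3(BJ)/def2-SVP in the gas phase.

Do C1-S2 and C4-O7 change together, or one after the other? Along the path C4-O7 lags behind C1-S2. At what point does each bond pass the middle of its change? C1-S2 reaches half of its change at 33% of the stretch of the path in which the bonds change, and C4-O7 reaches half of its change at 57% of that stretch. Oxidised sulfur needs a larger basis than def2-SVP. On the same geometries the more reliable ωB97M-V/def2-TZVP gives this step a reaction energy of -12.8 kcal/mol.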